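Two bonds have to break in `COc1ccc([N:6]2[CH2:4][C:5](C)(C)[C:1]2=O)cc1>>COc1ccc([N:6]=[C:1]=O)cc1.C[C:5](C)=[CH2:4]`: C5-C1 and C4-N6. The step drawn here, read from left to right, is a [2+2] cycloreversion of a beta-lactam to an alkene and an isocyanate.

The reactant, `COc1ccc([N:6]2[CH2:4][C:5](C)(C)[C:1]2=O)cc1`, is a lactam with a four-membered ring, and the ring runs N6, C1, C5, C4 and back to N6. N6 is the amide nitrogen. Outside the ring it carries a benzene ring, and that benzene ring has a methoxy group para to N6. C1 is the carbonyl carbon of the lactam, with its oxygen double-bonded to it. C5 carries two methyl groups. C4 is a methylene carbon with two hydrogens.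

The product side has two separate molecules, and neither contains the four-membered ring. One is the isocyanate `COc1ccc([N:6]=[C:1]=O)cc1`, which holds N6 and C1 along with the carbonyl oxygen. In this molecule N6-C1 rises to a double bond, and C1 has two double bonds, one to N6 and one to oxygen. C1 has no carbon neighbour left. The other is the alkene `[CH2:4]=[C:5](C)C`, which holds C4 and C5. In this molecule C5-C4 rises to a double bond, with C4 as the methylene end. C4 has no nitrogen neighbour left. Every atom on both sides is drawn without a formal charge.

Reaction energies are differences between the separate, relaxed molecules of the two sides; the energies are electronic, in the gas phase; both levels are run on one set of geometries, from B3LYP-D3(BJ)/def2-SVP. This step's reaction energy is 18.4 kcal/mol at B3LYP-D3(BJ)/def2-SVP and 11.4 kcal/mol at B3LYP-D3(BJ)/def2-TZVP; that is a shift of -7.0 kcal/mol. Among the 46 steps counted for this class, the same change of level shifts the reaction energy by -6.6 kcal/mol in the median, by -7.4 kcal/mol to -6.4 kcal/mol in eight of ten; not among those counted, this step lies inside that span. For a further step in this class, the reaction energy at B3LYP-D3(BJ)/def2-TZVP is estimated as the one at B3LYP-D3(BJ)/def2-SVP less 6.6 kcal/mol, give or take 0.8 kcal/mol (how far that span reaches from its median); the margin tells how well the one level can stand in for the other in this class, not how accurate either is. Worked on this step, 18.4 kcal/mol less 6.6 kcal/mol makes 11.8 kcal/mol, where B3LYP-D3(BJ)/def2-TZVP gives 11.4 kcal/mol, 0.4 kcal/mol away, inside the margin; taken over unchanged, the value at B3LYP-D3(BJ)/def2-SVP would lie 7.0 kcal/mol from the one at B3LYP-D3(BJ)/def2-TZVP.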